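`CCO/[C:4]([CH3:9])=[CH:6]/[C:1](C)=[N:2]/C`

Start with the drawing. C4 carries an ethoxy group and the methyl carbon C9, with H9 among its hydrogens. C1 carries a methyl group and stands double-bonded to N2, and N2 has a methyl group of its own. C6, with one hydrogen, links C4 to C1. Here is the step: `CCO/[C:4]([CH3:9])=[CH:6]/[C:1](C)=[N:2]/C>>CCO[C:4](=[CH2:9])/[CH:6]=[C:1](/C)[NH:2]C`.

The step drawn here, read from left to right, is a [1,5] sigmatropic shift of hydrogen from a methyl group, cis to the imine carbon and facing the lone pair of nitrogen, to the nitrogen of a 1-azadiene, giving a dienamine.

What changes? H9-C9 breaks and H9-N2 forms. C9-C4 rises to a double bond, C4-C6 drops to a single bond, C6-C1 rises to a double bond, and C1-N2 drops to a single bond.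

How high should this climb be? The forecaster reasoned that bending the hydrogen across while keeping the pi system partly intact would be the main cost. It expected nitrogen to be a better hydrogen acceptor than carbon. It mistakenly thought the new H9-N2 bond should be stronger than a carbon-hydrogen bond at a methyl, though an enamine's nitrogen-hydrogen bond is usually the weaker of the two. The forecaster argued that the ether oxygen on C4 should make C9 more willing to give up its hydrogen. It concluded that the barrier should lie somewhat below that of the all-carbon case.

And the far end of the step? The forecaster judged that trading the carbon-nitrogen double bond for an amino group should cost a little. It expected the new terminal double bond at C9-C4 to cost a little as well. It expected the extended conjugation with nitrogen and oxygen to give some back. It inferred that the step should be mildly endothermic.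

Now for the calculation: the level is ωB97M-V/def2-TZVP//B3LYP-D3(BJ)/def2-SVP in the gas phase, the energies are given in electronic energy and a barrier is counted from the reactant at its lowest located minimum, unless something else is named.

The climb comes out as a 27.7 kcal/mol barrier at ωB97M-V/def2-TZVP//B3LYP-D3(BJ)/def2-SVP in the gas phase, in electronic energy, above the reactant at its lowest located minimum.

The blind forecast of 33.0 kcal/mol for the barrier in electronic energy above the reactant at its lowest located minimum at ωB97M-V/def2-TZVP//B3LYP-D3(BJ)/def2-SVP in the gas phase turned out 5.3 kcal/mol too high.

Where else can you start the count? You can start on the path itself, and there you find a 26.2 kcal/mol barrier at ωB97M-V/def2-TZVP//B3LYP-D3(BJ)/def2-SVP in the gas phase, in electronic energy, above the minimum at the reactant end of the path.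

What happens if you keep the geometries and change the level? The barrier in electronic energy above the reactant at its lowest located minimum in the gas phase, always with the saddle point and the minima on both sides as optimised at B3LYP-D3(BJ)/def2-SVP, comes to 23.5 kcal/mol at B3LYP-D3(BJ)/def2-SVP, 27.3 kcal/mol at M06-2X/6-311+G(d,p), 26.6 kcal/mol at ωB97X-D/6-311+G(d,p) and 27.7 kcal/mol at ωB97M-V/def2-TZVP.

How large are the shifts? With B3LYP-D3(BJ)/def2-SVP as the reference, M06-2X/6-311+G(d,p)//B3LYP-D3(BJ)/def2-SVP gives a barrier, counted from the reactant at its lowest located minimum, that is 3.8 kcal/mol higher, in electronic energy in the gas phase. In the same way, with B3LYP-D3(BJ)/def2-SVP as the reference, ωB97X-D/6-311+G(d,p)//B3LYP-D3(BJ)/def2-SVP gives a barrier, counted from the reactant at its lowest located minimum, that is 3.1 kcal/mol higher, in electronic energy in the gas phase.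

Where does the step lead? The calculation gives a 4.3 kcal/mol reaction energy at ωB97M-V/def2-TZVP//B3LYP-D3(BJ)/def2-SVP in the gas phase, in electronic energy, between the minima at the two ends of the path. The path shows a 4.3 kcal/mol reaction energy at B3LYP-D3(BJ)/def2-SVP in the gas phase, in electronic energy, between the minima at the two ends of the path. The step has a 2.1 kcal/mol reaction energy at ωB97M-V/def2-TZVP//B3LYP-D3(BJ)/def2-SVP in the gas phase, in electronic energy, between the reactant and the product, each at its lowest located minimum.

The blind forecast of 5.0 kcal/mol for the reaction energy in electronic energy between the reactant and the product, each at its lowest located minimum at ωB97M-V/def2-TZVP//B3LYP-D3(BJ)/def2-SVP in the gas phase turned out 2.9 kcal/mol too high.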